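The ring of atoms in which the bonds change has five members at the saddle point, and we draw the step on the board to find them: `CC/[CH:2]=[N+:1](/C)[O-:4].C[C:8]#[C:6]CC#N>>CC[C@@H:2]1[N:1](C)[O:4][C:6](CC#N)=[C:8]1C`. Let's read the atoms off the drawing. On the left, C2 carries the ethyl group and a double bond to N1; N1 carries a methyl group and O4, with the positive charge on N1 and the negative charge on O4. On the right, C8 carries a methyl group, C6 carries the cyanomethyl arm, and a triple bond joins the two. Those five atoms are our ring: C2-C8 is a new bond, O4-C6 is a new bond, C2-N1 drops to a single bond, and C8-C6 stands as a double bond in the product. As drawn, from left to right, this step is a 1,3-dipolar cycloaddition of a nitrone to an alkyne.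

We locate the saddle point and the minima on both sides at B3LYP-D3(BJ)/def2-SVP, and every other level here is a single point on those geometries. Two questions go on the board. How high is this saddle point above the two separated molecules at each level? And how far apart do those numbers lie? Energies are given in electronic energy at B3LYP-D3(BJ)/def2-SVP in the gas phase, unless something else is named, and a barrier is counted from the separated molecules.

We take the shifts one at a time, beginning with the dispersion term alone. At B3LYP-D3(BJ)/def2-SVP, in electronic energy, the D3(BJ) dispersion term lowers the barrier, counted from the separated molecules, by 8.3 kcal/mol. Now the basis set, with functional and dispersion term kept. From B3LYP-D3(BJ)/def2-SVP to B3LYP-D3(BJ)/def2-TZVP//B3LYP-D3(BJ)/def2-SVP the barrier, counted from the separated molecules, rises by 4.5 kcal/mol; both barriers are in electronic energy in the gas phase. Next we write up a second functional on that same basis set. From B3LYP-D3(BJ)/def2-SVP to PBE0-D3(BJ)/def2-TZVP//B3LYP-D3(BJ)/def2-SVP the barrier, counted from the separated molecules, rises by 2.8 kcal/mol; both barriers are in electronic energy in the gas phase. Then a third functional, with a basis set of its own. From B3LYP-D3(BJ)/def2-SVP to ωB97X-D/6-311+G(d,p)//B3LYP-D3(BJ)/def2-SVP the barrier, counted from the separated molecules, rises by 5.3 kcal/mol; both barriers are in electronic energy in the gas phase.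

Now the barriers themselves, with the geometry's own level at the head of the line and the others in the same order. On the geometries optimised at B3LYP-D3(BJ)/def2-SVP, the saddle point's and those of the minima on both sides, the barrier in electronic energy above the separated molecules in the gas phase comes to 8.7 kcal/mol at B3LYP-D3(BJ)/def2-SVP, 17.0 kcal/mol at B3LYP/def2-SVP, 13.2 kcal/mol at B3LYP-D3(BJ)/def2-TZVP, 11.5 kcal/mol at PBE0-D3(BJ)/def2-TZVP and 14.0 kcal/mol at ωB97X-D/6-311+G(d,p).

The other end of the path is the ring product `CC[C@H]1C(C)=C(CC#N)ON1C`, and we ask what energy separates it from the two starting molecules. The calculation gives a reaction energy of -49.1 kcal/mol at B3LYP-D3(BJ)/def2-SVP in the gas phase, in electronic energy, between the separate, relaxed molecules of the two sides. Next to it we write a reaction energy of -40.2 kcal/mol at B3LYP/def2-SVP//B3LYP-D3(BJ)/def2-SVP in the gas phase, in electronic energy, between the separate, relaxed molecules of the two sides. Then comes a reaction energy of -41.6 kcal/mol at B3LYP-D3(BJ)/def2-TZVP//B3LYP-D3(BJ)/def2-SVP in the gas phase, in electronic energy, between the separate, relaxed molecules of the two sides. Beside that goes a reaction energy of -50.3 kcal/mol at PBE0-D3(BJ)/def2-TZVP//B3LYP-D3(BJ)/def2-SVP in the gas phase, in electronic energy, between the separate, relaxed molecules of the two sides. The closing entry on the board is a reaction energy of -48.6 kcal/mol at ωB97X-D/6-311+G(d,p)//B3LYP-D3(BJ)/def2-SVP in the gas phase, in electronic energy, between the separate, relaxed molecules of the two sides.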